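`[NH:7]=[NH:3].C/[N:8]=[CH:6]/C1CCC1`

Start with what sits on the atoms that matter. The imine carbon C6 carries a cyclobutyl ring and one hydrogen, and the imine nitrogen N8 carries a methyl group. The other molecule is small: two nitrogens, N3 and N7, each holding one hydrogen, H3 on N3 and H7 on N7. The reaction as drawn is `[NH:7]=[NH:3].C/[N:8]=[CH:6]/C1CCC1>>C[NH:8][CH2:6]C1CCC1.[N:7]#[N:3]`. The step drawn here, read from left to right, is a transfer of two hydrogens from cis-diimide to an imine.

Reading the drawing, H7-C6 and H3-N8 form, while H7-N7 and N3-H3 break. C6-N8 drops to a single bond, N3-N7 rises to a triple bond, and the two nitrogens leave as dinitrogen.

The forecaster reasoned that both hydrogen transfers would share a single cyclic transition state. It expected a single-stage path with no intermediate. The forecaster reasoned that H3 would behave like a proton drawn to the basic N8. The forecaster expected the new contact to N8 to develop while the old bond to N3 was still largely intact, with H3-N8 changing before N3-H3. The forecaster reasoned that the transition state would sit near the middle because the broken bonds would be moderately strong and the product stabilization large. The forecaster judged the barrier from other cyclic transfers of this kind.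

Now for the calculation. The level is B3LYP-D3(BJ)/def2-SVP in the gas phase and the energies are given in electronic energy, unless something else is named; a barrier is counted from the complex of the two partners. Bond orders are Wiberg bond orders in the IAO basis.

Look at H3 and H7, the two hydrogens that change partners. At 2% of the stretch of the path in which the bonds change the electronic energy at B3LYP-D3(BJ)/def2-SVP in the gas phase is 3.1 kcal/mol above the complex of the two partners, with H7-C6 at 2.06 Å (bond order 0.05), H3-N8 at 1.81 Å (0.11), H7-N7 at 1.07 Å (0.86), N3-H3 at 1.07 Å (0.81).

Where does the transition state lie? The transition state comes at 49% of the stretch of the path in which the bonds change. The blind forecast that the transition state would be central does not hold: judged by how far the bond changes have come at the transition state, 25% on average (under 40% early, over 60% late), the transition state is early; the per cent of the stretch says where it lies on the way, which is another measure.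

How high is the climb? The calculation gives an 11.9 kcal/mol barrier in electronic energy above the complex of the two partners at ωB97M-V/def2-TZVP//B3LYP-D3(BJ)/def2-SVP in the gas phase. On the path itself it comes to a 5.7 kcal/mol barrier in electronic energy above the complex of the two partners at B3LYP-D3(BJ)/def2-SVP in the gas phase. The blind forecast of 20.0 kcal/mol for the barrier in electronic energy above the complex of the two partners at B3LYP-D3(BJ)/def2-SVP in the gas phase lies 14.3 kcal/mol over the calculated value.

Now the two bonds around H3. Here, at the transition state, N3-H3 and H3-N8 are about equally far along. N3-H3 is half changed at 56% of the stretch of the path in which the bonds change, and H3-N8 is half changed at 56% of that stretch. The blind forecast that H3-N8 would change before N3-H3 along the path stays open: the calculation does not settle it.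

Then the two bonds around H7. H7-C6 is half changed at 62% of the stretch of the path in which the bonds change, and H7-N7 is half changed at 62% of that stretch. As for the shape of the path, the blind forecast that the path would run in one stage holds: along the path the bonds change in one stage.

Now back to H7-C6, H3-N8, H7-N7 and N3-H3. At 96% of the stretch of the path in which the bonds change the electronic energy at B3LYP-D3(BJ)/def2-SVP in the gas phase is 44.8 kcal/mol below the complex of the two partners, with H7-C6 at 1.11 Å (bond order 0.86), H3-N8 at 1.01 Å (0.86), H7-N7 at 1.82 Å (0.06), N3-H3 at 1.84 Å (0.06).

The point at 96% of that stretch is not the path's end: its energy stands 15.4 kcal/mol above the minimum at the product end of the path. The step has a -60.2 kcal/mol reaction energy in electronic energy between the minima at the two ends of the path at B3LYP-D3(BJ)/def2-SVP in the gas phase.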